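The forecaster saw two drawn molecules, the product, the list of bonds that change, and the method to be used. It saw no energy, no distance and no orbital. What can be read off the drawings is this: partner A is `[CH:2]#[N+:6][O-:4]`, which bears C2, O4 and N6, and partner B is `CO[C:3]1=[CH:8]CCC1=O`, which bears C3 and C8. Partner A is a chain of three heavy atoms with a hydrogen on C2, a formal positive charge on N6 and a formal negative charge on O4. Partner B is a five-membered carbon ring with a ketone, and next to that ketone sits C3, which carries a methoxy group and is drawn with a double bond to C8. C8 carries one hydrogen. In the product `CO[C@:3]12[O:4][N:6]=[CH:2][C@H:8]1CCC2=O` a new five-membered ring is fused onto the old one. C2-C8 is a new bond and so is O4-C3. The bond C8-C3 drops to a single bond, and C2-N6, drawn triple in the starting material, is drawn double in the product.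

From that picture the forecaster reasoned that the methoxy group would push electron density toward C8. It expected C8 to attack C2, and it expected O4 to close onto C3 as the more positive carbon. The forecaster thought the neighbouring ketone would partly work against this push without changing the orientation. The forecaster argued that C3 ends up with four substituents, so the bond from O4 should be delayed and still long at the top of the barrier. The carbon-carbon contact should be the tighter of the two. For the height of the barrier the forecaster judged the small three-atom partner to be reactive. It also reasoned that bringing two molecules into one would cost free energy, and that making the tetrasubstituted carbon would add to the cost. The forecaster concluded that with both new bonds still well away from their final lengths the transition state should lie on the early side.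

Now to what the optimised structures show. At the saddle point the reacting atoms C2, N6, O4, C3 and C8 form a ring of five atoms. The carbon-carbon contact comes out as C2-C8 measuring 2.17 Å at the transition state, and the same bond ends as C2-C8 measuring 1.50 Å at the product end of the path. On this distance, the blind forecast of 2.20 Å for C2-C8 at the transition state came out 0.03 Å too long, which counts as a hit. The oxygen end of partner A is found with O4-C3 measuring 2.65 Å, against O4-C3 measuring 1.46 Å at the product end of the path. The blind forecast of 2.60 Å for O4-C3 at the transition state came out 0.05 Å too short, which counts as a hit.

Distances are one way to look at a bond in the making, and bond orders are another. A word on definitions: by bond order is meant the Wiberg bond order in the IAO basis, by charge the IAO charge, at B3LYP-D3(BJ)/def2-SVP. In these terms the bond order of O4-C3 at the transition state, 0.10, is smaller than that of C2-C8, 0.31. Set against where each bond is headed, C2-C8 has covered 30% of the way to its product bond order at the transition state, while O4-C3 has covered 12% of the way to its product bond order. The old bonds can be read the same way: the saddle point has a C8-C3 bond order of 1.47 and a C2-N6 bond order of 2.15. The movement of electrons between the two molecules is also available, and partner A has taken up 0.07 e of charge at the transition state. For the two new bonds as a pair, on average the two forming bonds stand at 21% of their change in bond order at the transition state. As to where the saddle point sits along the path, the blind forecast that the transition state would be early holds: this is an early transition state.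

That leaves the energies. For all of them, the level is ωB97X-D/def2-TZVP//B3LYP-D3(BJ)/def2-SVP in the gas phase and the energies are given in free energy (harmonic, 1 M), unless something else is named; a barrier is counted from the separated molecules. It helps to see what the climb is made of. In the breakdown of the calculation, the 15.1 kcal/mol of electronic energy to distort partner A, the 4.8 kcal/mol of electronic energy to distort partner B and the electronic interaction energy of -13.8 kcal/mol between them add up to the barrier of 6.1 kcal/mol in electronic energy above the separated molecules at B3LYP-D3(BJ)/def2-SVP in the gas phase. The product side is reached with a reaction energy of -26.1 kcal/mol in free energy (harmonic, 1 M) between the separate, relaxed molecules of the two sides at ωB97X-D/def2-TZVP//B3LYP-D3(BJ)/def2-SVP in the gas phase. The quantity a chemist plans around is the free energy of activation, and the calculation finds a 25.5 kcal/mol barrier in free energy (harmonic, 1 M) above the separated molecules at ωB97X-D/def2-TZVP//B3LYP-D3(BJ)/def2-SVP in the gas phase. Regarding that height, the blind forecast of 24.0 kcal/mol for the barrier in free energy (harmonic, 1 M) above the separated molecules at ωB97X-D/def2-TZVP//B3LYP-D3(BJ)/def2-SVP in the gas phase came out 1.5 kcal/mol too low, which counts as a hit.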